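I look at the drawing: `c12OC[C@H](Oc1c(C(c1c(c([c:7]cc1CC=C(C)C)OC[CH:6]=[CH2:9])C=O)=O)cc(C)c2)C(O)(C)C>>O1C[C@@H:6]([c:7]2cc(c(c(c21)C=O)C(=O)c1c2O[C@@H](COc2cc(c1)C)C(C)(O)C)CC=C(C)C)[CH2:9]`. C7 is the radical carbon of the benzene ring and bears no hydrogen. One neighbour of C7 is a ring carbon with a hydrogen. The other neighbour is a ring carbon that holds an oxygen, and that oxygen holds the allyl group. Next to this oxygen-bearing carbon stands the ring carbon with the aldehyde group. In the allyl group, a methylene joins the oxygen to C6. C6 bears one hydrogen and is doubly bonded to the terminal carbon C9.

Now the bonds. C6-C7 forms. Does anything break? As drawn, nothing does. C9-C6 becomes single. In the product, the radical carbon is C9, a methylene end.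

In kind, the step is a closure of a five-membered ring by an aryl radical on an allyl group.

I turn to the transition state. How close are C6 and C7 there? What length does C9-C6 have? I need the reactant for comparison, and it has C9-C6 at 1.32 Å at the path's reactant end. The transition state shows a C6-C7 length of 2.31 Å at the saddle point and a C9-C6 distance of 1.34 Å at the saddle. The product has C6-C7 measuring 1.52 Å at the product end of the path and a C9-C6 distance of 1.48 Å at the end of the path.

Next, the energy. How high is the barrier, and where does the step come out? I fix the terms: gas-phase free energy (298 K, 1 atm, Grimme's treatment of low modes) is meant, counted from the minimum at the start of the path. The source of both energies and geometries is the neural network potential OrbMol v2. This ring closure faces a 2.6 kcal/mol barrier. For the whole step I have a reaction energy of -34.0 kcal/mol between the two end minima. The barrier comes from a single initial conformer. The potential imitates ωB97M-V in def2-TZVPD.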